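What can be read off the drawings before any number is asked for? The first reactant is `C=C[CH:7]=C`. Its C7 is an inner carbon of the four-carbon chain: it carries H7, a double bond to a terminal methylene carbon, and a single bond to a vinyl group. The second reactant is `C[NH:3][CH:5]=O`. Its N3 bears a methyl group and a hydrogen and is bonded to the formyl carbon C5, which carries its own hydrogen and a double bond to oxygen. The products are `C=C[C:7](=C)[NH:3]C` and `O=[CH2:5]`. Comparing the two sides, N3-C7 forms and C5-H7 forms, while C7-H7 breaks and N3-C5 breaks. The four reacting atoms, N3, C5, H7 and C7, make a ring of four atoms at the transition state.

What would one guess from this alone? The forecaster reasoned that nothing catalyses the exchange and that two strong bonds must give within a tight four-atom arrangement, so it expected a very high barrier. The forecaster pictured the formyl carbon pulling well away from nitrogen while the hydrogen would be only partly handed over. It therefore expected the heavy-atom bond to be greatly stretched and the bond from C7 to hydrogen only moderately so. On that reasoning the forecaster concluded that N3-C5 should be further along than C7-H7 at the saddle point.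

The energies are electronic energies at B3LYP-D3/TZVP in the gas phase, each side as the set optimised it, each molecule on its own: the energies and the saddle point come from the RGD1 data set, which assigned the saddle point to this reaction with a trained classifier and reports no path followed from it at a DFT level. Ours are the bond orders (Wiberg, IAO basis) and the IAO charges, at B3LYP-D3(BJ)/def2-SVP on the set's geometries.

How long are the four bonds at the saddle point? The optimised structure has 1.76 Å for C5-H7 and 1.53 Å for N3-C7 and 1.28 Å for C7-H7 and 1.60 Å for N3-C5 at the transition state. On the carbon-hydrogen bond that breaks: the forecast of 1.35 Å for C7-H7 came out 0.07 Å too long, which counts as a hit. The forecast of 2.10 Å for N3-C5 came out 0.50 Å too long.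

A length alone does not say how much of a bond remains. For the two breaking bonds, the bond order of N3-C5 at the transition state, 0.75, is larger than that of C7-H7, 0.59. As shares of each bond's own change, N3-C5 stands at 40% of its change in bond order at the transition state, and C7-H7 stands at 38% of its change in bond order. Now these two set against each other: the blind forecast that N3-C5 would be further along than C7-H7 at the transition state stays open: the calculation does not settle it.

What of the forming bonds? Here N3-C7 stands at 76% of its change in bond order at the transition state, and C5-H7 stands at 23% of its change in bond order. At the transition state, N3-C7 is further along than C5-H7. Which side does the saddle point look like? Over all four, the four forming and breaking bonds have made 44% of their change in bond order on average at the transition state, and the transition state is central.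

Only now the question of height. The calculation finds a barrier of 89.0 kcal/mol above the separate reactants. As to that figure, the blind forecast of 90.0 kcal/mol for the barrier came out 1.0 kcal/mol too high, which counts as a hit. How do the two sides compare? The computed energies yield a reaction energy that comes to 22.8 kcal/mol. For the way back there is a 66.2 kcal/mol reverse barrier above the separate products.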